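`C[SiH:1](C)[O:8]/[CH:2]=[CH:3]\[CH:7]=[N:5]\C1CCC1`

On the left, a dimethylsilyl group sits on O8, and O8 is joined to C2. The chain then runs through C3 to C7, and C7 carries N5 through a double bond. N5 bears a cyclobutyl group. The step as drawn is `C[SiH:1](C)[O:8]/[CH:2]=[CH:3]\[CH:7]=[N:5]\C1CCC1>>C[SiH:1](C)[N:5](C1CCC1)/[CH:7]=[CH:3]\[CH:2]=[O:8]`. As drawn, from left to right, this step is a 1,5-shift of a silyl group from oxygen to nitrogen. As drawn, N5-Si1 forms and O8-Si1 breaks. C7-C3 and C2-O8 rise to double bonds, while N5-C7 and C3-C2 drop to single bonds.

From the structures one would expect silicon to bind oxygen more strongly than nitrogen, so moving the group should cost bond strength. The forecaster reasoned that swapping the carbon-nitrogen double bond for a carbon-oxygen double bond would repay only part of that cost, along with conjugation in the product. The forecaster concluded that the product should lie above the reactant. Silicon should take on a fifth bond readily, and the nitrogen should attack it as the oxygen departs. The forecaster reasoned that the two ends of the chain would sit close together.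

For the numbers that follow, unless something else is named, an energy here is an electronic energy at ωB97M-V/def2-TZVP on geometries from B3LYP-D3(BJ)/def2-SVP in the gas phase, and a barrier is counted from the reactant at its lowest located minimum. The calculation gives a barrier in electronic energy above the reactant at its lowest located minimum at ωB97M-V/def2-TZVP//B3LYP-D3(BJ)/def2-SVP in the gas phase that comes to 3.7 kcal/mol. The blind forecast of 28.0 kcal/mol for the barrier in electronic energy above the reactant at its lowest located minimum at ωB97M-V/def2-TZVP//B3LYP-D3(BJ)/def2-SVP in the gas phase was 24.3 kcal/mol too high.

The next kind of energy brings in the zero-point term, with a barrier in electronic energy with zero-point energy above the reactant at its lowest located minimum at ωB97M-V/def2-TZVP//B3LYP-D3(BJ)/def2-SVP in the gas phase that comes to 4.3 kcal/mol. Going from electronic energy to electronic energy with zero-point energy at B3LYP-D3(BJ)/def2-SVP in the gas phase moves the barrier, counted from the reactant at its lowest located minimum, by 0.7 kcal/mol, which counts as about the same. Next comes a barrier in enthalpy above the reactant at its lowest located minimum at ωB97M-V/def2-TZVP//B3LYP-D3(BJ)/def2-SVP in the gas phase that comes to 3.4 kcal/mol. With free energy, the climb appears as a barrier in free energy (harmonic, 1 atm) above the reactant at its lowest located minimum at ωB97M-V/def2-TZVP//B3LYP-D3(BJ)/def2-SVP in the gas phase that comes to 6.8 kcal/mol. Going from electronic energy to free energy (harmonic, 1 atm) at B3LYP-D3(BJ)/def2-SVP in the gas phase raises the barrier, counted from the reactant at its lowest located minimum, by 3.2 kcal/mol. Treating the low modes separately leaves a barrier in free energy (low modes after Grimme, 1 atm) above the reactant at its lowest located minimum at ωB97M-V/def2-TZVP//B3LYP-D3(BJ)/def2-SVP in the gas phase that comes to 5.8 kcal/mol.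

The standard state of a free energy says at what pressure or concentration each species is counted, as a gas at a set pressure or as a dissolved species at a set concentration. On the concentration standard, the climb stands as a barrier in free energy (harmonic, 1 M) above the reactant at its lowest located minimum at ωB97M-V/def2-TZVP//B3LYP-D3(BJ)/def2-SVP in the gas phase that comes to 6.8 kcal/mol. The low-mode treatment on that standard gives a barrier in free energy (low modes after Grimme, 1 M) above the reactant at its lowest located minimum at ωB97M-V/def2-TZVP//B3LYP-D3(BJ)/def2-SVP in the gas phase that comes to 5.8 kcal/mol.

One molecule goes in, and the reactant end of the path is a starting point of its own. From there the calculation has a barrier in electronic energy above the minimum at the reactant end of the path at ωB97M-V/def2-TZVP//B3LYP-D3(BJ)/def2-SVP in the gas phase that comes to 3.7 kcal/mol.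

Now for where the step leads. The path has a reaction energy in electronic energy between the minima at the two ends of the path at ωB97M-V/def2-TZVP//B3LYP-D3(BJ)/def2-SVP in the gas phase that comes to -0.7 kcal/mol. The separate molecules have a reaction energy in electronic energy between the separate, relaxed molecules of the two sides at ωB97M-V/def2-TZVP//B3LYP-D3(BJ)/def2-SVP in the gas phase that comes to -0.7 kcal/mol. The path also has a reaction energy in electronic energy between the minima at the two ends of the path at B3LYP-D3(BJ)/def2-SVP in the gas phase that comes to -1.3 kcal/mol. The blind forecast of 6.0 kcal/mol for the reaction energy in electronic energy between the separate, relaxed molecules of the two sides at ωB97M-V/def2-TZVP//B3LYP-D3(BJ)/def2-SVP in the gas phase was 6.7 kcal/mol too high.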